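The forecaster saw the drawn structures, the bonds that change, the level of theory and the medium, and it saw none of the calculation's numbers: no energy, no distance, no charge. The reaction in front of it was `C1CC(/[CH:3]=[S+:8]/[O-:4])C1.CC(=O)[C:6]#[CH:5]>>CC(=O)[C:6]1=[CH:5][C@@H:3](C2CCC2)[S:8][O:4]1`. The step drawn here, read from left to right, is a 1,3-dipolar cycloaddition of a sulfine (a thiocarbonyl oxide) to an alkyne. Partner A is `[O-:4]/[S+:8]=[CH:3]/C1CCC1`, which bears C3, O4 and S8, and partner B is `[CH:5]#[C:6]C(C)=O`, which bears C5 and C6.

Reading the drawing from the left, S8 sits between C3 and O4, with a formal plus on sulfur and a formal minus on oxygen, and C3 carries the cyclobutyl ring. Partner B is a terminal alkyne: C5 carries the hydrogen and C6 carries the acetyl group. On the right, a ring of five atoms has closed, running C3, C5, C6, O4, S8. Two bonds form, C3-C5 and O4-C6, and no atom leaves. C3-S8 drops to a single bond, and C5-C6 is the double bond of the new ring. Sulfur stays in that ring, joined to both C3 and O4.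

The forecaster reasoned that C3 would be the nucleophilic end of the dipole. It reasoned that the acetyl group on C6 would make C5 the electrophilic site of partner B. The forecaster expected C3-C5 to be the bond developing strongly at the saddle point, and it expected O4 to approach C6 more loosely. The forecaster guessed a length for each of these two bonds. The forecaster inferred from those lengths that the transition state would be central. The forecaster thought that an alkyne would be a less willing partner than an alkene. It reasoned that a modest electronic barrier plus the entropy cost of bringing two molecules together would make up the free-energy barrier, and it guessed a figure for that.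

Now the calculation. The saddle point comes with a single imaginary frequency of 381i cm-1, and the path has a single stage. C3-C5 makes up 76% of the stretching of the two forming bonds in the imaginary mode, and O4-C6 makes up 24% of the stretching of the two forming bonds in the imaginary mode.

Take the carbon-carbon contact: the optimised structure has a C3-C5 distance of 2.08 Å at the transition state. The forecast of 2.15 Å for C3-C5 is 0.07 Å longer than the calculated value and counts as a hit. At the oxygen end, the computed geometry shows an O4-C6 distance of 2.39 Å. The forecast of 2.45 Å for O4-C6 is 0.06 Å longer than the calculated value and counts as a hit. The finished ring has a C3-C5 distance of 1.51 Å at the product end of the path and an O4-C6 distance of 1.36 Å.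

Bond orders are Wiberg bond orders in the IAO basis and charges are IAO charges, at B3LYP-D3(BJ)/def2-SVP. How far have the bonds come at the saddle point? The two new bonds stand at a C3-C5 bond order of 0.41 at the transition state and an O4-C6 bond order of 0.20. The three bonds that the partners bring with them carry a C3-S8 bond order of 1.29, a C5-C6 bond order of 2.45 and an O4-S8 bond order of 1.19. In terms of progress, C3-C5 has made 40% of its change in bond order, and O4-C6 has made 19% of its change in bond order. At the transition state, O4-C6 is less advanced than C3-C5, and along the path C3-C5 changes before O4-C6. On average the two forming bonds stand at 30% of their change in bond order at the transition state. As for the character of the saddle point, the blind forecast that the transition state would be central does not hold: this is an early transition state.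

The charges come next, atom by atom. For the carbon of partner A, the path has -0.36 e on C3 at the reactant end of the path and -0.26 e on C3 at the transition state. Its oxygen has -0.81 e on O4 at the reactant end of the path and -0.72 e on O4 at the transition state. The alkyne carbon with the hydrogen has -0.18 e on C5 at the reactant end of the path and -0.21 e on C5 at the transition state. The alkyne carbon with the acetyl group has -0.06 e on C6 at the reactant end of the path and 0.00 e on C6 at the transition state.

Then the frontier orbitals. Partner A has the HOMO of partner A at -6.6 eV at B3LYP-D3(BJ)/def2-SVP and the LUMO of partner A at -1.9 eV at B3LYP-D3(BJ)/def2-SVP. Partner B has the HOMO of partner B at -7.4 eV at B3LYP-D3(BJ)/def2-SVP and the LUMO of partner B at -1.8 eV at B3LYP-D3(BJ)/def2-SVP. Which occupied orbital sits closest to the empty orbital of the other partner? The gap from the HOMO of partner B to the LUMO of partner A at B3LYP-D3(BJ)/def2-SVP, 5.5 eV, is larger than the gap from the HOMO of partner A to the LUMO of partner B at B3LYP-D3(BJ)/def2-SVP, 4.8 eV.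

Energies now. Barriers are counted from the separated molecules; unless something else is named they are given in free energy (harmonic, 1 M), in the gas phase, at ωB97M-V/def2-TZVP//B3LYP-D3(BJ)/def2-SVP. What does each partner pay to reach the saddle point? The electronic distortion energy of partner A at B3LYP-D3(BJ)/def2-SVP in the gas phase, 12.8 kcal/mol, is larger than that of partner B, 8.1 kcal/mol. The 12.8 kcal/mol of electronic energy to distort partner A, the 8.1 kcal/mol of electronic energy to distort partner B and the electronic interaction energy of -14.5 kcal/mol between them add up to the barrier of 6.4 kcal/mol in electronic energy above the separated molecules at B3LYP-D3(BJ)/def2-SVP in the gas phase.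

What happens with a surrounding medium? Going from the gas phase to the SMD (solvation model based on density) continuum model of acetonitrile at B3LYP-D3(BJ)/def2-SVP, in electronic energy, raises the barrier, counted from the separated molecules, by 1.4 kcal/mol. Going from the gas phase to the SMD (solvation model based on density) continuum model of toluene at B3LYP-D3(BJ)/def2-SVP, in electronic energy, raises the barrier, counted from the separated molecules, by 1.2 kcal/mol.

What of the whole step, from the two partners to the closed ring? The step carries a reaction energy of -40.7 kcal/mol in free energy (harmonic, 1 M) between the separate, relaxed molecules of the two sides at ωB97M-V/def2-TZVP//B3LYP-D3(BJ)/def2-SVP in the gas phase.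

That leaves the height of the barrier in free energy. Keeping the structures of the saddle point and of the minima on both sides as B3LYP-D3(BJ)/def2-SVP gave them, the barrier in free energy (harmonic, 1 M) above the separated molecules in the gas phase is 18.0 kcal/mol at B3LYP-D3(BJ)/def2-SVP, 18.1 kcal/mol at B3LYP-D3(BJ)/6-31G(d), 26.0 kcal/mol at B3LYP-D3(BJ)/def2-TZVP, 26.6 kcal/mol at ωB97X-D/6-311+G(d,p) and 29.4 kcal/mol at ωB97M-V/def2-TZVP. The blind forecast of 24.0 kcal/mol for the barrier in free energy (harmonic, 1 M) above the separated molecules at ωB97M-V/def2-TZVP//B3LYP-D3(BJ)/def2-SVP in the gas phase lies 5.4 kcal/mol under the calculated value.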